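`CC(=O)[N-:1][N+:2](C)=[CH2:5].N#CC[CH:4]=[CH2:7]`

Let us begin with the bonds. C5-C7 forms and N1-C4 forms; these two new bonds join the dipole `CC(=O)[N-:1][N+:2](C)=[CH2:5]` to the alkene `N#CC[CH:4]=[CH2:7]`. In the drawing, C5-N2 drops to a single bond, and C7-C4 drops to a single bond as well. We read the rest off the product `CC(=O)[N:1]1[N:2](C)[CH2:5][CH2:7][C@H:4]1CC#N`: a five-membered ring holds both nitrogens, the acetyl group stays on N1, the methyl group stays on N2, and the cyanomethyl group hangs on C4. The saddle point that we have located is the endo one.

Now we write "the barrier" on the board and stop. How high is it? Counted from where? And what does each level make of one and the same geometry? We fix our convention at this point: barriers are counted from the separated molecules; unless something else is named they are given in electronic energy, in the gas phase, at ωB97M-V/def2-TZVP//B3LYP-D3(BJ)/def2-SVP.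

With that convention in place, the calculation finds a barrier of 11.6 kcal/mol in electronic energy above the separated molecules at ωB97M-V/def2-TZVP//B3LYP-D3(BJ)/def2-SVP in the gas phase.

Next, the starting point of the count. Which other zero do our two partners offer us? For the same saddle point we also have a barrier of 15.1 kcal/mol in electronic energy above the complex of the two partners at ωB97M-V/def2-TZVP//B3LYP-D3(BJ)/def2-SVP in the gas phase. How far apart do the two zeros lie? As computed, counted from the complex of the two partners the barrier in electronic energy at B3LYP-D3(BJ)/def2-SVP in the gas phase is 5.7 kcal/mol higher than counted from the separated molecules. One caution: in a basis of this size each partner borrows the other's basis functions once the two are close, which lowers the complex and the transition state by a few kcal/mol against the separated molecules (basis-set superposition).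

Now we leave every geometry untouched and change only the method. Side by side, the barrier in electronic energy above the separated molecules in the gas phase, always with the saddle point and the minima on both sides as optimised at B3LYP-D3(BJ)/def2-SVP, comes to 4.8 kcal/mol at B3LYP-D3(BJ)/def2-SVP, 9.3 kcal/mol at B3LYP-D3(BJ)/def2-TZVP, 7.6 kcal/mol at ωB97X-D/def2-SVP and 11.6 kcal/mol at ωB97M-V/def2-TZVP. We take the shifts one at a time. For the change of basis, set against B3LYP-D3(BJ)/def2-SVP, B3LYP-D3(BJ)/def2-TZVP//B3LYP-D3(BJ)/def2-SVP raises the barrier, counted from the separated molecules, by 4.5 kcal/mol, both in electronic energy in the gas phase. For the change of functional, set against B3LYP-D3(BJ)/def2-SVP, ωB97X-D/def2-SVP//B3LYP-D3(BJ)/def2-SVP raises the barrier, counted from the separated molecules, by 2.8 kcal/mol, both in electronic energy in the gas phase.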